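Four bonds have to be made or broken in `Cl[C:6]1=[CH:13][CH:8]=[CH:4][CH2:5][CH2:9]1.[CH:10]#[CH:2]>>Cl[c:6]1[cH:13][cH:8][cH:4][cH:5][cH:9]1.[CH2:10]=[CH2:2]`: H5-C10 and H9-C2 form, while H5-C5 and C9-H9 break. The step drawn here, read from left to right, is a transfer of two hydrogens from a cyclohexadiene to an alkyne, drawn as one step. The cyclohexadiene `Cl[C:6]1=[CH:13][CH:8]=[CH:4][CH2:5][CH2:9]1` is a six-membered carbon ring with double bonds between C6 and C13 and between C8 and C4, linked by the single bond C13-C8. Chlorine stands on C6. C5 and C9 are the two adjacent saturated ring carbons, and each bears two hydrogens, among them H5 on C5 and H9 on C9. C5 is bonded to C4 at one end of the diene, and C9 to the chlorine-bearing C6 at the other. The alkyne `[CH:10]#[CH:2]` is ethyne: C10 and C2 are joined by a triple bond, and each bears one hydrogen. New in the products are the benzene ring of chlorobenzene `Cl[c:6]1[cH:13][cH:8][cH:4][cH:5][cH:9]1`, where C5 and C9 each bear one hydrogen, and ethene `[CH2:10]=[CH2:2]`, where C10 and C2 are doubly bonded and each bears two hydrogens.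

The class here is one where two molecules meet at the saddle point; the barriers stand above the separated molecules, and B3LYP-D3(BJ)/def2-SVP supplied energies, geometries and harmonic frequencies, for ideal gases at 298.15 K, 1 atm each. To the electronic barrier are added the changes in zero-point energy and thermal enthalpy and the entropy term, which is minus the temperature times the change in entropy. The correction of +7.2 kcal/mol carries this step's electronic barrier, 22.3 kcal/mol, to the barrier in free energy, 29.5 kcal/mol. Taken alone the entropy term amounts to +10.8 kcal/mol; joining two freely moving molecules into one unit at the saddle point trades translation and rotation for vibration. The class is counted over 46 steps: their median correction is +7.6 kcal/mol, and four in five of them fall between +7.1 kcal/mol and +9.1 kcal/mol; the step told here lies inside that range. To estimate a further step of this class, add 7.6 kcal/mol to its electronic barrier and expect to be within 1.5 kcal/mol, as for at least four in five counted steps. On this step the rule predicts 29.9 kcal/mol, the calculation finds 29.5 kcal/mol, 0.4 kcal/mol away, inside the margin. On the same geometries the more reliable ωB97M-V/def2-TZVP gives this step an electronic barrier of 33.2 kcal/mol.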